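`C[C@@:7]1(C(F)(F)F)[CH2:6][C:4](=O)[O:3]1`

Two groups sit on C7 of the reactant in `C[C@@:7]1(C(F)(F)F)[CH2:6][C:4](=O)[O:3]1>>C[C:7](C(F)(F)F)=[O:3].O=[C:4]=[CH2:6]`: a methyl group and a trifluoromethyl group. As drawn, from left to right, this step is a [2+2] cycloreversion of a beta-lactone to a ketene and a carbonyl compound.

The reactant, `C[C@@:7]1(C(F)(F)F)[CH2:6][C:4](=O)[O:3]1`, is a ring of four atoms, with ring bonds joining C7 to C6, C6 to C4, C4 to O3 and O3 to C7. C7 is a quaternary carbon: it bears the methyl group and the trifluoromethyl group besides its two ring bonds, to C6 and to O3. These four substituents all differ, and C7 is a stereocentre, drawn with one configuration. C6 is a methylene carbon with two hydrogens, placed between C7 and C4. C4 is the carbonyl carbon of the cyclic ester: it carries a doubly bonded oxygen outside the ring, and that carbon-oxygen bond is drawn the same on both sides of the reaction. O3 is the ring oxygen, bonded to the two carbons C4 and C7.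

All four ring bonds change. Two of them, which share no atom, break: C6-C7 and O3-C4. The other two stay in place as connections and gain in order: C6-C4 rises to a double bond, and C7-O3 rises to a double bond. One molecule thus gives two. In the carbonyl compound `C[C:7](=[O:3])C(F)(F)F`, C7 bears the methyl group, the trifluoromethyl group and a new double bond to O3, and its stereocentre is gone. In the ketene `[CH2:6]=[C:4]=O`, C4 bears two double bonds, one to its oxygen and a new one to C6, and C6 keeps its two hydrogens.

B3LYP-D3(BJ)/def2-SVP for energies, geometries and harmonic frequencies alike, an ideal gas at 298.15 K and 1 atm; in this class one molecule passes through the saddle point, and barriers count from the reactant at its lowest located minimum. Added here are the changes in zero-point energy and thermal enthalpy and the entropy term, which is minus the temperature times the change in entropy. In electronic energy 55.9 kcal/mol, in free energy 52.4 kcal/mol: this reaction's correction comes to -3.5 kcal/mol. By itself the entropy term is -0.9 kcal/mol: on one molecule's way to the saddle point, translation and nearly all rotation stay as they were. Over 166 counted reactions of the class: a median of -3.4 kcal/mol, -4.2 kcal/mol to -2.7 kcal/mol for four in five; here it lies inside that range. Among these reactions a correction of -3.4 kcal/mol brought the electronic barrier to the one in free energy, within a margin of 0.8 kcal/mol, in at least four cases in five. Here: 55.9 kcal/mol less 3.4 kcal/mol leaves 52.5 kcal/mol, against 52.4 kcal/mol computed: 0.1 kcal/mol apart, inside the margin.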